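`[H]/N=C([N:2]=C)/[CH:1]=[CH:9]\C`

A methyl group and one hydrogen sit on C9, one hydrogen sits on C1, and a methylene end sits on N2 through a double bond in the reaction `[H]/N=C([N:2]=C)/[CH:1]=[CH:9]\C>>[H]/N=C1\[N+:2](=C)[C@H:9](C)[CH-:1]1`. In this step a carbon-nitrogen bond forms and a carbon-carbon double bond becomes a single bond; the steps of its class, steps that start from one molecule, taken from a public data set and computed anew, all share this pattern of bonds between the same elements. The class takes in which changing bonds share an atom and leaves out all else in a structure; in size the members go up to 10 non-hydrogen atoms.

What is the reactant? It is an open chain with no ring, built around one unlabelled carbon. That carbon has three neighbours: a nitrogen bearing one hydrogen, joined by a double bond; N2, joined by a single bond; and C1, also joined by a single bond. C1 is double-bonded to C9, so the molecule holds three double bonds, two between carbon and nitrogen and one between carbon and carbon.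

Which atoms meet? C9 and N2 stand three bonds apart along the chain, with C1 and the unlabelled carbon between them. The new bond C9-N2 forms, and C1-C9 drops to a single bond.

What does the product hold that is new? It has a four-membered ring of N2, C9, C1 and the unlabelled carbon. N2 now carries a formal positive charge and C1 a formal negative charge. C9 is a stereocentre with a defined configuration as drawn.

Barriers from the minimum at the reactant end of the path, in electronic energy, in the gas phase, on geometries optimised at B3LYP-D3(BJ)/def2-SVP. +2.9 kcal/mol: by so much this step's barrier moves from B3LYP-D3(BJ)/def2-SVP, 55.3 kcal/mol, to ωB97M-V/def2-TZVP, 58.2 kcal/mol. Over 96 steps of the class, computed alike, that change has a median of -0.5 kcal/mol; its middle eight tenths run from -3.4 kcal/mol to +2.8 kcal/mol: this step lies over the upper end of that span. A small median move, -0.5 kcal/mol: the allowance is what to mind; take the barrier at B3LYP-D3(BJ)/def2-SVP of a next step computed alike and add the median of its class; the barrier at ωB97M-V/def2-TZVP should lie within 3.3 kcal/mol of that: of the steps counted, eight of ten or more bear that out. Taken as it is, this step's barrier at B3LYP-D3(BJ)/def2-SVP misses the one at ωB97M-V/def2-TZVP by 2.9 kcal/mol; the sum with the median, 54.8 kcal/mol, is 3.4 kcal/mol off, outside the allowance; here the barrier at B3LYP-D3(BJ)/def2-SVP taken as it is lies nearer than the sum. This step is itself among the 96 steps counted.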